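`CC[S:4]([CH2:5][CH3:9])=[N:7]S(=O)(=O)c1cccc(Cl)c1`

The bond H9-N7 has to form, the bond H9-C9 has to break, and the bond C5-S4 has to break as well, in the reaction `CC[S:4]([CH2:5][CH3:9])=[N:7]S(=O)(=O)c1cccc(Cl)c1>>[CH2:9]=[CH2:5].CC[S:4][NH:7]S(=O)(=O)c1cccc(Cl)c1`. As drawn, from left to right, this step is a syn elimination of a sulfilimine over five centres, the nitrogen taking the beta hydrogen, giving an alkene and a sulfenamide.

What surrounds the sulfur in the reactant? S4 carries two ethyl groups, alike as drawn, and a double bond to N7. The labels mark one of these ethyl groups as the reacting one: its methylene carbon C5 is attached to S4, and its methyl carbon C9 is attached to C5. The second ethyl group is unlabelled and is also attached to S4.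

What do the carbons of the reacting ethyl group bear? C5 carries two hydrogens besides its bonds to S4 and C9. C9 carries three hydrogens, and H9 is the one among them that moves.

What stands on the nitrogen? N7 bears no hydrogen in the reactant. Its only substituent is a sulfonyl group, whose sulfur has two doubly bonded oxygens and an aryl group. That aryl group is a benzene ring with a chlorine meta to the sulfonyl sulfur.

What is new in the products? One molecule gives two. C9-C5 rises to a double bond, and these two carbons form ethene, each a methylene end. The other product is the sulfenamide, in which N7 now bears the former H9. The sulfur-nitrogen bond, drawn double in the reactant, is drawn single there.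

The class here is one where one molecule passes through the saddle point; the barriers stand above the reactant at its lowest located minimum, and B3LYP-D3(BJ)/def2-SVP supplied energies, geometries and harmonic frequencies, for an ideal gas at 298.15 K and 1 atm. Three terms lead from the electronic barrier to the free energy of activation: zero-point energy, thermal enthalpy, and minus the temperature times the entropy, each as a change. For this step the calculation gives 23.6 kcal/mol in electronic energy and 20.4 kcal/mol in free energy: its correction is -3.2 kcal/mol. 95 steps of the class are counted: their median correction is -3.6 kcal/mol, and four of five run from -4.2 kcal/mol to -3.1 kcal/mol; this step's correction lies inside that range. With only the electronic barrier of a further step in hand: take off 3.6 kcal/mol, keep 0.6 kcal/mol as margin; at least four of five counted steps lay inside. On this step the rule predicts 20.0 kcal/mol, the calculation finds 20.4 kcal/mol, 0.4 kcal/mol away, inside the margin. This step's electronic barrier is better taken from ωB97M-V/def2-TZVP, which on the same geometries gives 35.3 kcal/mol.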